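The forecaster could see the structures and the list of bonds that change. It could not see one number of the calculation. I begin with the same drawing: `[O:2]([C@H:6](c1c(c2C(C=CC(=O)c2c(c1)OC)=O)OC)[CH2:5]CCCC)[C:9](=[O:8])C>>O(c1c(/[CH:6]=[CH:5]\CCCC)cc(OC)c2c1C(=O)C=CC2=O)C.C[C:9](=[O:2])[OH:8]`. Read left to right, the step is a loss of acetic acid from an acetate. I read the atoms. C6 carries the ring, the acetate oxygen O2 and C5. C5 carries H5 and the butyl chain. In the acetate, C9 joins O2 by a single bond and O8 by a double bond. The ring system has two methoxy groups and a fused ring with two carbonyl groups. Now I read the changes. O8-H5 forms. C6-O2 breaks. C5-H5 breaks. C5-C6 becomes a double bond. O2-C9 becomes double. C9-O8 drops to a single bond. Two products stand on the right: the cis alkene and acetic acid.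

Now the forecaster's thinking. The forecaster pictured O8 reaching over to take H5 from C5. It reasoned that cleavage of C6-O2 would run ahead of the proton transfer. It expected appreciable positive charge on C6. The forecaster argued that a secondary benzylic C6 should lower the barrier against a simple primary acetate. The forecaster thought the ortho methoxy group could donate into the ring. It expected the meta methoxy group to give no help. It reasoned that a quinone carbonyl para to the attachment point would withdraw electron density. It concluded that the ring should be a weaker cation stabiliser than a simple electron-rich aryl group. It judged that the cis alkene would cost somewhat more than the trans one. It expected the proton on C5 to be not particularly acidic. For the geometry, the forecaster expected the proton in flight near the middle. It reasoned that the cation-like C6 should make the proton transfer lag slightly. It argued that a basic O8 should pull strongly on the proton.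

I put that down and turn to the calculation. Both energies and geometries stem from the neural network potential OrbMol v2. The potential aims to copy ωB97M-V in def2-TZVPD. Electronic energies were corrected by a small network taught on related steps at the potential's target DFT level. For the energy I note that gas-phase electronic energy is meant, measured from the path's first minimum. The step demands an activation barrier of 41.0 kcal/mol. The blind forecast of 41.0 kcal/mol for the barrier turned out right to the printed digit. Next comes an energy of reaction of -1.1 kcal/mol, from the first minimum to the last, with the products together as one complex. The path was traced from one starting conformer.

Now the bonds. For these, bond orders are of Wiberg's kind, by GFN2-xTB. I look at the breaking carbon-oxygen bond and compare C6-O2 measuring 1.44 Å at the path's start with C6-O2 measuring 2.04 Å at the saddle. I read a C6-O2 bond order of 0.28. The acetate carbon C9 shows a C9-O8 bond order of 1.44 and an O2-C9 bond order of 1.47. The alkene carbons show a C5-C6 bond order of 1.35. Around H5 I find a C5-H5 bond order of 0.48 and an O8-H5 bond order of 0.31.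

Now the two lengths around H5. On the carbon side I set C5-H5 measuring 1.09 Å in the path's first minimum beside C5-H5 of length 1.28 Å in the transition state. The guess of 1.30 Å for C5-H5 proved 0.02 Å too long. On the oxygen side I set O8-H5 measuring 0.98 Å at the path's end beside an O8-H5 length of 1.38 Å in the transition state. The guess of 1.33 Å for O8-H5 ended up 0.05 Å too short. Zero-point energy is missing from the electronic energies, and a hydrogen moves in this step. Not drawn is a hydrogen bond at the end, from the former H5 to a bridging oxygen.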